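What do the drawings settle before any number is brought in? The difluoromethyl member is the cycloaddition `N#Cc1cccc([N:4]=[N+:5]=[N-:9])c1.FC(F)C[C:1]#[CH:7]>>N#Cc1cccc(-[n:4]2[n:5][n:9][cH:7][c:1]2CC(F)F)c1`, and the trifluoromethoxy member is `N#Cc1cccc([N:4]=[N+:5]=[N-:9])c1.FC(F)(F)OC[C:1]#[CH:7]>>N#Cc1cccc(-[n:4]2[n:5][n:9][cH:7][c:1]2COC(F)(F)F)c1`. The azide `N#Cc1cccc([N:4]=[N+:5]=[N-:9])c1` is the same in both, with its cyano group on the aryl ring. In both, N4-C1 forms and N9-C7 forms. The product is a ring of five atoms that carries the aryl group and the side chain on neighbouring positions.

Where, then, is the one change? It lies in the alkyne. C1 bears a methylene, and on that methylene stands either the difluoromethyl group or the trifluoromethoxy group. The varied group sits on no atom that gains a bond, but it sits on an atom next to one that does: the methylene lies between it and C1.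

What could a reader expect from this alone? The forecaster reasoned that the methylene would insulate C1 from either group. It reasoned that the trifluoromethoxy group should withdraw electron density somewhat more strongly. The forecaster argued that its size near N4 should work the other way. So the forecaster expected these effects to partly cancel and the two barriers to lie very close together. Any edge should go to the trifluoromethoxy member.

What follows is electronic energy at ωB97M-V/def2-TZVP on geometries from B3LYP-D3(BJ)/def2-SVP in the gas phase, with each barrier counted from the separated molecules, wherever nothing else is named. On the two barriers, the blind forecast that the two barriers would come out about the same does not hold: the barrier in electronic energy above the separated molecules at ωB97M-V/def2-TZVP//B3LYP-D3(BJ)/def2-SVP in the gas phase for the trifluoromethoxy member, 17.7 kcal/mol, is lower than that for the difluoromethyl member, 20.1 kcal/mol. As for the size of their gap, the blind forecast of 0.4 kcal/mol for the gap between the two barriers in electronic energy above the separated molecules at ωB97M-V/def2-TZVP//B3LYP-D3(BJ)/def2-SVP in the gas phase came out 2.0 kcal/mol too small. Read from the difluoromethyl member, the barrier in electronic energy above the separated molecules at ωB97M-V/def2-TZVP//B3LYP-D3(BJ)/def2-SVP in the gas phase of the difluoromethyl member lies 2.4 kcal/mol above that of the trifluoromethoxy member.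

What has to be known next is the geometry of each saddle point. The group stands on the side of C1, and the bond to ask about is N4-C1, with N9-C7 beside it. N9-C7 at the transition state of the difluoromethyl member, 2.08 Å, is shorter than N4-C1, 2.27 Å. Turning to the other member, N4-C1 at the transition state of the trifluoromethoxy member, 2.27 Å, is longer than N9-C7, 2.06 Å. Where do these structures lie on the path? The transition state is early in both members.

Do the reacting atoms carry different charges? By bond order is meant the Wiberg bond order in the IAO basis, by charge the IAO charge, at B3LYP-D3(BJ)/def2-SVP. Across the two saddle points, the two members are about the same in the N4-C1 distance, the N9-C7 distance, the charge on N4, the charge on N9 and the charge on C7, all at the transition state. That leaves C1, the atom bearing the methylene, where the calculation finds -0.01 e on C1 at the transition state of the difluoromethyl member and -0.03 e on C1 at the transition state of the trifluoromethoxy member.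

Where does the step end? The reaction energy in electronic energy between the separate, relaxed molecules of the two sides at ωB97M-V/def2-TZVP//B3LYP-D3(BJ)/def2-SVP in the gas phase for the trifluoromethoxy member, -72.8 kcal/mol, is lower than that for the difluoromethyl member, -70.3 kcal/mol.

What remains for the two members? The barrier in electronic energy above the separated molecules at B3LYP-D3(BJ)/def2-SVP in the gas phase for the difluoromethyl member, 13.4 kcal/mol, is higher than that for the trifluoromethoxy member, 11.0 kcal/mol.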